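`[Pd+:2]([c:3]1cnc(Nc2ccc(cc2)C#N)nc1Oc1c(cc(C)cc1C)C)(<-[P:5](C(C)C)(C(C)C)C(C)C)<-[OH:6][B-:4]1(OCCO1)[c:1]1ccc(F)cc1`

Two aryl groups share this palladium, and they start in different places. The pyrimidine ring is bonded directly to Pd2 through C3, whereas the para-fluorophenyl ring sits on B4 through C1. Here is the step: `[Pd+:2]([c:3]1cnc(Nc2ccc(cc2)C#N)nc1Oc1c(cc(C)cc1C)C)(<-[P:5](C(C)C)(C(C)C)C(C)C)<-[OH:6][B-:4]1(OCCO1)[c:1]1ccc(F)cc1>>[Pd:2]([c:1]1ccc(cc1)F)(<-[OH:6][B:4]1OCCO1)([c:3]1c(Oc2c(C)cc(cc2C)C)nc(nc1)Nc1ccc(cc1)C#N)<-[P:5](C(C)C)(C(C)C)C(C)C`. In kind, the step is a transmetalation from a bound boronate. Look first at the pyrimidine, which stays put: the ring carbon next to C3 carries a phenoxy group with methyl groups at both ortho positions and the para position, and the ring carbon between the nitrogens carries an anilino group with a para cyano group. B4 sits in a five-membered ring with the two oxygens and two carbons of an ethanediol unit, and its remaining oxygen, O6, is bonded to Pd2. Pd2 carries triisopropylphosphine through P5. Behind both geometries and energies stands the neural network potential OrbMol v2. Which group travels, and which bonds does that touch? Pd2-C1 forms and C1-B4 breaks. Does the travelling carbon reach palladium before it leaves boron? At the start C1 is bound to B4 and already reaches the fourth site on Pd2. How far along is the transfer at the top? At the top Pd2-C1 stands at 2.15 Å; it is 2.40 Å at the outset and 2.04 Å at the finish. At the outset C1-B4 is 1.63 Å, at the top 1.98 Å. At the outset the angle Pd2-C1-B4 is 85°, at the top 76°. What becomes of the boron centre as its aryl group departs? At the top the total of the angles between the oxygens at B4 comes to 341°; it is 325° at the outset and 360° at the finish. At the top B4-O6 reads 1.46 Å; it is 1.56 Å at the outset and 1.39 Å at the finish. The potential was built to copy ωB97M-V in def2-TZVPD. How are the groups arranged around the metal? At the top the four atoms on Pd2 pair off, C1 across from P5 and O6 across from C3. At the top the angle C3-Pd2-O6 comes to 166°; it is 171° at the outset and 169° at the finish. Does the phosphine stay on the metal throughout? Pd2-P5 is 2.25 Å at the outset, 2.31 Å at the top and 2.38 Å at the finish. Now for the energies. The scale is gas-phase electronic energy, from the starting form. The transfer passes through a saddle point 10.6 kcal/mol above the start. The barrier is that of one initial conformer. The end lies 1.8 kcal/mol below the start. Only this step of the coupling was computed, starting from the bound boronate. Seen from the finish, the same saddle point presents a barrier of 12.4 kcal/mol for the way back.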